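How far does the barrier of a single saddle point differ from one level of theory to the next?

That is best answered on one case, taken slowly, and we start with the drawing: `CCC[C:6]#[N+:9][CH2-:4].CCC[C:2]#[N:3]>>CCC[C:6]1=[N:9][CH2:4][N:3]=[C:2]1CCC`. Look at what sits on the reacting atoms. In the left-hand molecule, `[CH2-:4][N+:9]#[C:6]CCC`, C6 carries a propyl chain. N9 stands between C6 and C4, with a formal positive charge on N9 and a formal negative charge on C4, which is a methylene carbon. In the other molecule, `CCC[C:2]#[N:3]`, C2 carries a propyl chain of its own, and N3 is the end of the cyano group. Two bonds form, C6-C2 and C4-N3. C2-N3 and C6-N9 are each drawn triple on the left and double on the right. In the product, `CCC[C:6]1=[N:9][CH2:4][N:3]=[C:2]1CCC`, the atoms C6, N9, C4, N3 and C2 make up a five-membered ring.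

As drawn, from left to right, this step is a 1,3-dipolar cycloaddition of a nitrile ylide to a cyano group.

The saddle point and the minima on both sides were optimised at B3LYP-D3(BJ)/def2-SVP. Every other level is a single point on those geometries. That leaves three plain questions. How high is the barrier at the level of the geometry? What do the other two levels give on the same structures? And how far apart do those numbers lie?

The setting, unless another is named: electronic energy, B3LYP-D3(BJ)/def2-SVP, the gas phase, with a barrier measured from the separated molecules.

Starting from the optimised structures, the calculation finds a 5.5 kcal/mol barrier above the separated molecules, in electronic energy at B3LYP-D3(BJ)/def2-SVP in the gas phase. Single points on those structures then yield a 7.5 kcal/mol barrier above the separated molecules, in electronic energy at ωB97X-D/def2-SVP//B3LYP-D3(BJ)/def2-SVP in the gas phase. The third level, with another basis set, brings a 9.8 kcal/mol barrier above the separated molecules, in electronic energy at ωB97X-D/def2-TZVP//B3LYP-D3(BJ)/def2-SVP in the gas phase.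

Now the reaction energies, taken in the same order of levels. The level of the geometry comes first, with a reaction energy that comes to -61.5 kcal/mol between the separate, relaxed molecules of the two sides, in electronic energy at B3LYP-D3(BJ)/def2-SVP in the gas phase. Next stands a reaction energy that comes to -69.4 kcal/mol between the separate, relaxed molecules of the two sides, in electronic energy at ωB97X-D/def2-SVP//B3LYP-D3(BJ)/def2-SVP in the gas phase. The third level closes the row with a reaction energy that comes to -63.6 kcal/mol between the separate, relaxed molecules of the two sides, in electronic energy at ωB97X-D/def2-TZVP//B3LYP-D3(BJ)/def2-SVP in the gas phase.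

Back to your question, then, and to the barrier alone, with each level set against the level of the geometry. From B3LYP-D3(BJ)/def2-SVP to ωB97X-D/def2-SVP//B3LYP-D3(BJ)/def2-SVP the barrier, counted from the separated molecules, rises by 2.0 kcal/mol; both barriers are in electronic energy in the gas phase. For the third level, from B3LYP-D3(BJ)/def2-SVP to ωB97X-D/def2-TZVP//B3LYP-D3(BJ)/def2-SVP the barrier, counted from the separated molecules, rises by 4.3 kcal/mol; both barriers are in electronic energy in the gas phase.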